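The forecaster thought first of an alpha-elimination: both hydrogens on one carbon would leave as dihydrogen. Writing that out for myself from the structures. The reactant is `[H]/N=C1/C[O:1][CH2:4][O:7]1`, a five-membered ring in which C4 sits between the two ring oxygens O1 and O7 and carries H4a and H4b. The products are `[H][H]` and `[H]/N=C1/C[O+:1]=[C-:4][O:7]1`. As drawn, C4-H4a breaks, C4-H4b breaks, and H4a-H4b forms. The three reacting atoms C4, H4a and H4b make a three-membered ring at the transition state. The imine group stands on the other side of the ring, with a ring carbon and an oxygen between it and C4.

Now the forecast itself. The forecaster reasoned that two strong bonds from carbon to hydrogen would be traded for a single bond between the hydrogens plus whatever the two oxygens could give back to the divalent carbon. It reasoned that the lone pairs on the oxygens should help the carbon left behind, and that the step should still cost a lot of energy overall. The forecaster concluded that the transition state would be late, since a step so costly should have a saddle point close to the products. The forecaster expected the two breaking bonds to be unequal, with one stretched only in part and the other already long. For the barrier, the forecaster guessed a value somewhat under what an unsubstituted methylene would need, because the two oxygens should lend support. The imine was thought to matter only slightly.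

On to what the calculation gives, geometry first. At the start the calculation gives C4-H4a at 1.10 Å at the reactant end of the path and C4-H4b at 1.11 Å. The saddle point shows lengths of 1.10 Å for H4a-H4b and 1.17 Å for C4-H4a and 1.78 Å for C4-H4b at the transition state. The free molecule at the end has H4a-H4b at 0.76 Å at the product end of the path. The calculation also finds a single imaginary frequency of 1302i cm-1, and in that mode H4a-H4b makes up 68% of the stretching of the three forming and breaking bonds in the imaginary mode.

A note on definitions for the next lines: the charges are IAO charges and the bond orders are of Wiberg's kind, in the IAO basis, at B3LYP-D3(BJ)/def2-SVP. On how the two breaking bonds stand, the bond order of C4-H4a at the transition state, 0.68, is larger than that of C4-H4b, 0.57. For the new bond the calculation gives an H4a-H4b bond order of 0.24 at the transition state. Averaged over the set, the three forming and breaking bonds have made 30% of their change in bond order on average. The charges tell the two hydrogens apart: the calculation gives 0.20 e on H4a and -0.14 e on H4b. As for the course of the path, along the path the bonds change in one stage.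

Now the energies, with the convention noted once: unless something else is named, an energy here is an electronic energy at ωB97M-V/def2-TZVP on geometries from B3LYP-D3(BJ)/def2-SVP in the gas phase, and a barrier is counted from the minimum at the reactant end of the path. The calculation gives a barrier of 87.7 kcal/mol in electronic energy above the minimum at the reactant end of the path at ωB97M-V/def2-TZVP//B3LYP-D3(BJ)/def2-SVP in the gas phase. For the whole step it gives a reaction energy of 53.0 kcal/mol in electronic energy between the minima at the two ends of the path at ωB97M-V/def2-TZVP//B3LYP-D3(BJ)/def2-SVP in the gas phase.

Verdicts, item by item, for my own calibration. On the barrier: the blind forecast of 82.0 kcal/mol for the barrier in electronic energy above the minimum at the reactant end of the path at ωB97M-V/def2-TZVP//B3LYP-D3(BJ)/def2-SVP in the gas phase came out 5.7 kcal/mol too low. On where the saddle point lies: the blind forecast that the transition state would be late does not hold: the transition state is early. On the first of the breaking bonds: the blind forecast of 1.35 Å for C4-H4a at the transition state came out 0.18 Å too long. On the second: the forecast of 1.60 Å for C4-H4b came out 0.18 Å too short.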